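What stands on the reacting atoms? The step as drawn is `N#C[c:9]1[cH:3][cH:7]o[cH:5]1.COC(=O)[C:2](CO)=[CH2:8]>>COC(=O)[C@@:2]1(CO)[C@H:7]2O[C@H:5]([C:9](C#N)=[CH:3]2)[CH2:8]1`. In the five-membered ring, C5 and C7 are the two carbons bonded to the oxygen. C9 sits next to C5 and bears the cyano group, and C3 is the bare carbon between C9 and C7. On the other partner, C2 carries the ester group and the hydroxymethyl group, and its double bond runs to C8, a methylene end. Which bonds must change? C7-C2 and C5-C8 form. C2-C8, C3-C7 and C5-C9 drop to single bonds, and C3-C9 rises to a double bond. As drawn, from left to right, this step is a Diels-Alder reaction.

What could be judged from the structures alone? The forecaster reasoned that the ester and the cyano group each drain their own partner. That should weaken any polar acceleration. Losing the stabilisation of the furan ring was expected to slow the step further. The forecaster expected an extra cost in bringing C7 onto C2, the carbon that would become quaternary. Overall the barrier should stand above that of a simple furan and acrylate pairing. For the far end of the step, the forecaster reasoned that two sigma bonds replacing two pi bonds should release energy. The lost ring stabilisation and the bridged bicycle were expected to eat much of that gain, and the new quaternary carbon should take its share too. The forecaster concluded that the step would still run downhill.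

Before any number, what does an energy mean here? Unless something else is named, an energy here is an electronic energy at ωB97M-V/def2-TZVP on geometries from B3LYP-D3(BJ)/def2-SVP in the gas phase and a barrier is counted from the separated molecules. How high, then, is the climb? The calculation finds a barrier of 18.4 kcal/mol in electronic energy above the separated molecules at ωB97M-V/def2-TZVP//B3LYP-D3(BJ)/def2-SVP in the gas phase. The blind forecast of 24.0 kcal/mol for the barrier in electronic energy above the separated molecules at ωB97M-V/def2-TZVP//B3LYP-D3(BJ)/def2-SVP in the gas phase turned out 5.6 kcal/mol too high.

Is that the one starting point worth asking about? The partners also form a complex at the reactant end of the path. From there the saddle point has a barrier of 23.9 kcal/mol in electronic energy above the complex of the two partners at ωB97M-V/def2-TZVP//B3LYP-D3(BJ)/def2-SVP in the gas phase. How far apart do the two zeros lie on the level of the geometries? Counted from the complex of the two partners the barrier in electronic energy at B3LYP-D3(BJ)/def2-SVP in the gas phase is 9.0 kcal/mol higher than counted from the separated molecules. Keep basis-set superposition in mind: with a double-zeta basis, partners that sit close use each other's basis functions, so the complex and the saddle point both come out a few kcal/mol too low relative to the separated molecules.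

Next question: what happens to the figure when the structures stay and the method changes? One set of structures, the saddle point and the minima on both sides as optimised at B3LYP-D3(BJ)/def2-SVP, gives a barrier in electronic energy above the separated molecules in the gas phase of 12.0 kcal/mol at B3LYP-D3(BJ)/def2-SVP, 11.8 kcal/mol at B3LYP-D3(BJ)/6-31G(d), 13.8 kcal/mol at M06-2X/6-31G(d), 8.8 kcal/mol at PBE0-D3(BJ)/def2-SVP and 18.4 kcal/mol at ωB97M-V/def2-TZVP. How far does each method move from the level of the geometries? With B3LYP-D3(BJ)/def2-SVP as the reference, B3LYP-D3(BJ)/6-31G(d)//B3LYP-D3(BJ)/def2-SVP moves the barrier, counted from the separated molecules, by no more than 0.2 kcal/mol, in electronic energy in the gas phase: the two values count as about the same. Next, with B3LYP-D3(BJ)/def2-SVP as the reference, M06-2X/6-31G(d)//B3LYP-D3(BJ)/def2-SVP gives a barrier, counted from the separated molecules, that is 1.8 kcal/mol higher, in electronic energy in the gas phase. And with B3LYP-D3(BJ)/def2-SVP as the reference, PBE0-D3(BJ)/def2-SVP//B3LYP-D3(BJ)/def2-SVP gives a barrier, counted from the separated molecules, that is 3.2 kcal/mol lower, in electronic energy in the gas phase.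

What remains to ask about is the medium. The barrier, counted from the separated molecules, moves by 0.2 kcal/mol on the way from the gas phase into a conductor-like polarizable continuum model of acetonitrile, at B3LYP-D3(BJ)/def2-SVP, in electronic energy: the two values count as about the same, and the barrier, counted from the separated molecules, moves by 0.6 kcal/mol on the way from the gas phase into the SMD (solvation model based on density) continuum model of acetonitrile, at B3LYP-D3(BJ)/def2-SVP, in electronic energy: the two values count as about the same. Then the second solvent: the barrier, counted from the separated molecules, moves by 0.1 kcal/mol on the way from the gas phase into a conductor-like polarizable continuum model of toluene, at B3LYP-D3(BJ)/def2-SVP, in electronic energy: the two values count as about the same, and the barrier, counted from the separated molecules, moves by 0.0 kcal/mol on the way from the gas phase into the SMD (solvation model based on density) continuum model of toluene, at B3LYP-D3(BJ)/def2-SVP, in electronic energy: the two values count as about the same.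

Where does the step lead? The step has a -14.9 kcal/mol reaction energy in electronic energy between the separate, relaxed molecules of the two sides at ωB97M-V/def2-TZVP//B3LYP-D3(BJ)/def2-SVP in the gas phase. The blind forecast of -10.0 kcal/mol for the reaction energy in electronic energy between the separate, relaxed molecules of the two sides at ωB97M-V/def2-TZVP//B3LYP-D3(BJ)/def2-SVP in the gas phase turned out 4.9 kcal/mol too high. The path has a -8.5 kcal/mol reaction energy in electronic energy between the minima at the two ends of the path at ωB97M-V/def2-TZVP//B3LYP-D3(BJ)/def2-SVP in the gas phase. It also carries a -2.3 kcal/mol reaction energy in electronic energy between the minima at the two ends of the path at B3LYP-D3(BJ)/def2-SVP in the gas phase.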